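`C1CCCc2c1ccc(-c1n[n:4][c:1](o1)[NH:3][C:2]([CH:7]1CC1)=[O:5])c2`

We begin with the rings. A tetralin, whose benzene ring shares an edge with a saturated carbocycle, is joined through one aromatic carbon to an oxadiazole ring by a single bond. The oxadiazole ring carries that link on one of its carbons and an amide nitrogen, N3, on the other, C1. The ring neighbours of C1 are N4 and the ring oxygen. N3 holds H3 and the carbonyl carbon C2, and C2 holds O5 and C7, a ring carbon of a cyclopropyl group.

Here is the molecule: `C1CCCc2c1ccc(-c1n[n:4][c:1](o1)[NH:3][C:2]([CH:7]1CC1)=[O:5])c2`.

No bond forms or breaks: this is a turn about the bond from carbon to nitrogen of an N-aryl amide.

The moving part is C2-N3. On its carbon end sit O5 and the cyclopropyl group; on its nitrogen end sit H3 and, through C1, the oxadiazole ring with the tetralin at its far side.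

Both geometries and energies were produced by OrbMol v2, a neural network potential.

The drawing leaves several matters open, and we write them on the board. Which group keeps O5 company at each end of the motion? How far do the two torsions about C2-N3 travel? Does that bond stretch at the top? Does N3 stay flat while the carbonyl swings, or does it fold? Do the bonds at C2 respond? Does the oxadiazole ring sit still on its own bond? What does the passage cost?

We take the geometry first, group by group. The side of O5 is held by C1 in the form it leaves and by H3 in the form it reaches. In the form it leaves the torsion O5-C2-N3-H3 is about 170°, at the transition state 65°, in the form it reaches about 10°. The dihedral angle O5-C2-N3-C1 moves from about 5° in the form it leaves to -61° at the saddle and to about -175° in the form it reaches. At the saddle point both groups on N3 lean toward O5, one on each face of the carbonyl plane.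

Now we look along the axis and at the nitrogen. C2-N3 is 1.39 Å in the form it leaves, 1.47 Å at the saddle and 1.39 Å in the form it reaches. The angle sum at N3 goes from 359° in the form it leaves to about 335° at the transition state and to 360° in the form it reaches.

Then we move to the carbon end. C2-O5 is 1.20 Å at the saddle, against 1.21 Å in the form it leaves and 1.21 Å in the form it reaches. In the form it leaves C2-C7 is 1.49 Å, at the transition state 1.47 Å, in the form it reaches 1.48 Å.

OrbMol v2 was built to copy ωB97M-V with def2-TZVPD.

We turn to the oxadiazole ring on its own bond. N3-C1 turns as well on the way. At the saddle point the tilt about N3-C1, counted from flat, comes to about 40°; it is about 20° in the form it leaves and about 35° in the form it reaches.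

That leaves the energies on the board.

Counting starts at the first minimum, in gas-phase electronic energy.

Over the top we read a barrier of 12.5 kcal/mol.

A single starting conformer lies behind the barrier.

The end minus the start comes to 0.7 kcal/mol, and the two count as level.

Just one of the two paths over the top was computed.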